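Which bonds have to be made and broken in `N#Cc1cccc([C:1]2=[C:3](C(F)(F)F)[C@H:7]3CC[C@@H:8]2[C:5]3=[O:4])c1>>N#Cc1cccc([C:1]2=[CH:8]CC[CH:7]=[C:3]2C(F)(F)F)c1.[C-:5]#[O+:4]`, and what stands on each side of the step? As drawn, from left to right, this step is a cheletropic loss of carbon monoxide from a cyclic ketone to a diene.

Two bonds break, C7-C5 and C8-C5, and C5 leaves the ring system with O4 attached. Within the carbon skeleton that remains, C7-C3 rises to a double bond and C1-C8 rises to a double bond, while C3-C1 drops to a single bond.

The reactant is a bridged bicyclic ketone: a six-membered carbon ring spanned by a one-carbon carbonyl bridge. C7 and C8 are its bridgehead carbons. Each of them carries one hydrogen and a stereo mark as drawn, and C5, the carbonyl carbon, spans the two. Two methylene groups link C7 and C8 along one edge of the ring, and the C3-C1 double bond links them along the other. C1 bears a phenyl group with a cyano group in the meta position, and C3 bears the trifluoromethyl group.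

The organic product is a six-membered carbon ring holding two double bonds, with one single bond between them. C7 and C8 are alkene carbons in this ring, each with one hydrogen and with the stereo marks gone. The second product is carbon monoxide, made up of C5 and O4. Its C5-O4 bond, double in the ketone, is drawn as a triple bond, with a formal negative charge on C5 and a formal positive charge on O4.

The comparison is of electronic energies in the gas phase; reaction energies are differences between the separate, relaxed molecules of the two sides; the geometries come from B3LYP-D3(BJ)/def2-SVP and stay the same at both levels. At B3LYP/def2-SVP this step's reaction energy is 7.6 kcal/mol; at B3LYP-D3(BJ)/def2-SVP it is 11.9 kcal/mol: a shift of +4.3 kcal/mol. Over 454 counted steps of this class, the shift has a median of +3.7 kcal/mol, eight of ten from +2.7 kcal/mol to +4.2 kcal/mol; among those counted, this step lies over that span. As to a further step of the class, the class's rule gives that step's reaction energy at B3LYP-D3(BJ)/def2-SVP as the one at B3LYP/def2-SVP plus 3.7 kcal/mol, give or take 1.0 kcal/mol, that span's farthest reach from its median; the margin tells how well the one level can stand in for the other in this class, not how accurate either is. Applied to this step, the rule turns 7.6 kcal/mol into 11.3 kcal/mol (plus 3.7 kcal/mol), where B3LYP-D3(BJ)/def2-SVP gives 11.9 kcal/mol, 0.6 kcal/mol away, inside the margin; a step beyond the span's end nearer the median can still lie inside the margin, which is the span's longer side.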